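`C[C:9]([N:2]=[C:3]=O)=[C:1](O)O`

Two hydroxyl groups sit on C1, and C9, joined to C1 by a double bond, carries a methyl group and the nitrogen N2 of an isocyanate group, whose carbon is C3: `C[C:9]([N:2]=[C:3]=O)=[C:1](O)O>>C[C:9]1=[N:2][C:3](=O)[C:1]1(O)O`. The bonds that change in this step: a carbon-carbon bond forms, a carbon-nitrogen single bond becomes a double bond, a carbon-carbon double bond becomes a single bond and a carbon-nitrogen double bond becomes a single bond; the members of its class, steps that start from one molecule, drawn from a public data set and recomputed here, share this pattern. Of a structure only the changing bonds, and which of them have an atom in common, decide on membership; 10 non-hydrogen atoms is the largest member's size. The reactant is one open-chain molecule, an alkene with an isocyanate group on it. Its chain of reacting atoms runs C1, C9, N2, C3. C3 carries two double bonds, one to N2 and one to an oxygen, and N2 has nothing on it beyond C9 and C3. Neither C1 nor C9 bears a hydrogen. The two ends of that chain, C1 and C3, are the atoms that join, and C1-C3 forms. C1-C9 drops to a single bond. C9-N2 rises to a double bond, and N2-C3 drops to a single bond. Reactant and product are isomers. The product holds a four-membered ring of C1, C9, N2 and C3, with C1 now a saturated ring carbon bearing both hydroxyl groups, C9 an imine carbon bearing the methyl group, and C3 a ring carbonyl carbon. Geometries from B3LYP-D3(BJ)/def2-SVP; on them electronic energies in the gas phase, barriers from the minimum at the reactant end of the path. From B3LYP-D3(BJ)/def2-SVP to ωB97M-V/def2-TZVP this step's barrier goes from 50.5 kcal/mol to 46.3 kcal/mol: by -4.2 kcal/mol. In its class, 289 steps computed alike, the same change comes to -0.8 kcal/mol in the median and to between -3.4 kcal/mol and +0.7 kcal/mol in eight of ten: this step lies under the lower end of that span. The class moves by -0.8 kcal/mol in the median, by less than its allowance; on a single step the median may help or not; for a next step computed alike expect the barrier at ωB97M-V/def2-TZVP within 2.6 kcal/mol of its barrier at B3LYP-D3(BJ)/def2-SVP plus the class's median: in the class itself that held for eight of ten or more of the steps. With nothing added this step's barriers at B3LYP-D3(BJ)/def2-SVP and at ωB97M-V/def2-TZVP lie 4.2 kcal/mol apart; the sum with the median, 49.7 kcal/mol, is 3.4 kcal/mol off, outside the allowance. This step is itself among the 289 steps counted.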